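Which bonds have to be made and which broken in `[N-:4]=[N+:9]=[O:1].C[C:7](C)=[CH:3]C=O>>C[C:7]1(C)[O:1][N:9]=[N:4][C@H:3]1C=O`? Two bonds form, O1-C7 and N4-C3. Nothing on the left comes apart entirely: O1-N9 drops to a single bond, and C7-C3 drops to a single bond. N4-N9 is drawn as a double bond on both sides of the arrow.

What does each reactant bring? One is a chain of three atoms, N4, N9 and O1, with a formal minus charge on N4 and a formal plus charge on N9. Its two ends are N4 and O1. The other is an unsaturated aldehyde. C7 carries two methyl groups, C3 carries one hydrogen and the aldehyde group, and a double bond joins these two carbons.

Which end goes to which carbon? As drawn, O1 bonds to C7, the carbon with the two methyl groups, and N4 bonds to C3, the carbon with the aldehyde group. The chain adds across the two atoms of the double bond. The product is a ring of five atoms, running C7, O1, N9, N4, C3 and back to C7.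

What does the product look like at each of these atoms? It has no formal charge on any atom. O1 has two single bonds, one to N9 and one to C7. C7 has four single bonds, to O1, to C3 and to its two methyl groups. C3 is a stereocentre as drawn, and it holds N4, C7, one hydrogen and the aldehyde group, which is drawn the same on both sides.

What does the saddle point look like? O1-C7 and N4-C3 form in the same step. At the saddle point the reacting atoms form a ring of five atoms, and the aldehyde's carbonyl group is s-cis to the reacting C7-C3 double bond.

How high is this saddle point?

Energies are electronic, at B3LYP-D3(BJ)/def2-SVP; the barrier is counted from the complex of the two partners; each number in a solvent rests on single points at the gas-phase geometries and is set against the gas phase; 0.5 kcal/mol or less counts as about the same. The calculation gives this step a barrier of 28.7 kcal/mol in the gas phase.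

The conductor-like model lowers the barrier by 0.2 kcal/mol in acetonitrile and lowers it by 0.1 kcal/mol in toluene: both count as about the same as in the gas phase.

SMD lowers the barrier by 1.1 kcal/mol in acetonitrile and lowers it by 0.5 kcal/mol in toluene: the second counts as about the same as in the gas phase.

The two continuum models part most for acetonitrile: SMD gives a barrier 0.9 kcal/mol lower than the conductor-like model.

Charges are IAO charges. As drawn, the labelled atoms are N4, N9 and O1 of the chain and C7 and C3 of the double bond; O1-C7 and N4-C3 form at them, and O1-N9 and C7-C3 each drop to a single bond. At the transition state the labelled atoms bear 0.21 e less charge, signs aside, than at the reactant end of the path. Take 100 steps computed alike whose labelled atoms bear over 0.10 e less charge, signs aside, at the transition state: acetonitrile in the conductor-like model lowers the barrier in 31 of them, leaves it about the same in 35 and raises it in 34; this step is among the 35 with about the same barrier; in SMD acetonitrile lowers this step's barrier.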